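Four atoms form the ring in which the bonds change at the saddle point of this step: `C#[C:6][NH:3][C:4](=O)[OH:8]>>O=[C:4]=[NH:3].C#[C:6][OH:8]`. A class here gathers steps in which the same bonds change; in this step a carbon-oxygen bond forms, a carbon-nitrogen bond breaks, a carbon-oxygen bond breaks and a carbon-nitrogen single bond becomes a double bond; its fellow members are steps that start from one molecule, from two public data sets, recomputed here. The class takes in which changing bonds share an atom and leaves out all else in a structure; in size the members go up to 10 non-hydrogen atoms.

What is the starting molecule? It is `C#[C:6][NH:3][C:4](=O)[OH:8]`, a carbamic acid with an ethynyl group on its nitrogen. N3 bears one hydrogen and stands between C6, the inner carbon of the alkyne, and C4, the carbonyl carbon. C4 also carries the hydroxyl oxygen O8, which bears a hydrogen of its own.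

Which atoms make up the ring? They are N3, C4, O8 and C6, and of these O8 and C6 are the pair with no bond between them in the reactant.

Which bonds change? O8-C6 is the new bond, joining the hydroxyl oxygen to the alkyne carbon. N3-C6 breaks, which parts the nitrogen from the alkyne. C4-O8 breaks as well, and N3-C4 rises to a double bond.

What comes out? Two molecules do: `[NH:3]=[C:4]=O`, isocyanic acid, in which C4 bears double bonds to N3 and to its carbonyl oxygen, and `C#[C:6][OH:8]`, ethynol, in which C6 bears O8 as its hydroxyl group.

The two barriers are taken from the minimum at the reactant end of the path; one level serves throughout, B3LYP-D3(BJ)/def2-SVP in the gas phase, for geometries and harmonic frequencies too; in this class one molecule passes through the saddle point. The zero-point energy is the vibrational energy left at absolute zero; the saddle point's share less the starting point's is added to the electronic barrier.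

A correction of -2.8 kcal/mol leads from this step's barrier of 80.3 kcal/mol in electronic energy to 77.5 kcal/mol with zero-point energy. Over 134 counted steps of the class: a median correction of -3.2 kcal/mol, -4.0 kcal/mol to -2.3 kcal/mol for four in five; this step's correction lies inside that range.

To estimate a further step of this class, take 3.2 kcal/mol off its electronic barrier and expect to be within 0.9 kcal/mol, as for at least four in five counted steps. Here: 80.3 kcal/mol less 3.2 kcal/mol leaves 77.1 kcal/mol, against 77.5 kcal/mol computed: 0.4 kcal/mol apart, inside the margin.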